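The drawn reaction is `C1C[C@H]2C[C@@H]3CC[C@H]2[C@](C[OH:9])(C1)C3.CN(C)c1cc[n+:4]([C:8](C)=O)cc1.CC(=O)[O-:3]>>C[C:8](=O)[O:9]C[C@]12CCC[C@H]3C[C@H](CC[C@H]31)C2.CC(=O)[OH:3].CN(C)c1cc[n:4]cc1`. As drawn, the step is an acyl transfer from an acyl pyridinium ion to an alcohol, with a carboxylate taking the proton.

On the left stand three partners. The substrate carries its hydroxyl group, O9 with H9, on a methylene carbon. That methylene carbon is attached to a ring carbon bearing no hydrogen, in a saturated ring system. The acetyl dimethylaminopyridinium has its acetyl carbon C8 on the ring nitrogen N4, which bears the formal positive charge, and a dimethylamino group stands opposite N4 in the six-membered ring. The acetate bears the formal negative charge on O3. On the right stand the ester, acetic acid and the neutral aminopyridine. Across the arrow, O9-C8 forms, H9-O3 forms, C8-N4 breaks and O9-H9 breaks. The drawing leaves two things open: how high the barrier stands, and where H9 sits at the saddle point.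

The forecaster saw the drawings, the bonds that change, the method and what was asked, and no number. In the gas phase the forecaster pictured a tightly bound ion pair, with acetate held near the cationic ring. The forecaster reasoned that the main cost should be separating charge within that pair and reorganising the alcohol for its approach to C8. It reasoned that neutralising the charges should hold the barrier down. It still expected a real barrier because strong electrostatic attraction should stabilise the ion pair.

For the transition state it expected proton transfer coupled to the bonding of O9 to C8. The forecaster argued that O9 should become much more acidic on bonding to the cationic carbon. Acetate should then be well placed to remove the proton. The proton was expected near the middle of a short contact between O9 and O3, slightly past the midpoint toward acetate. The forecaster reasoned that substantial deprotonation should be needed to make O9 nucleophilic enough.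

How large is the barrier? A neural network potential named OrbMol v2 produced both energies and geometries. The potential imitates ωB97M-V with def2-TZVPD. A small network taught on like steps at the potential's target DFT level corrected the electronic energies. Barriers count from the reactant-side minimum, as gas-phase electronic energy; at the start of the path the molecules lie together as one complex. The computation finds a 6.7 kcal/mol barrier. The blind forecast of 12.0 kcal/mol for the barrier lies 5.3 kcal/mol over the calculated value. For the balance of the whole step there is a reaction energy of -20.3 kcal/mol between the two end minima, the products staying together as one complex. The start is one located arrangement of the partners, in one conformer, which need not be the lowest.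

What counts as a bond has to be defined next: Wiberg bond orders were computed with GFN2-xTB. How close is O9 to C8 at the saddle? The computed structure has an O9-C8 separation of 1.88 Å in the transition state, with a bond order of 0.39 for O9-C8. The product has O9-C8 of length 1.37 Å at the end of the path.

And how much remains of the bond to the ring nitrogen? The reactant shows C8-N4 at 1.47 Å at the path's reactant end. Next to that stand C8-N4 measuring 1.55 Å at the saddle and a bond order of 0.79 for C8-N4.

Where, then, does H9 stand between the two oxygens? Its two bonds carry a bond order of 0.45 for O9-H9 and a bond order of 0.38 for H9-O3. Each length needs its reference on one side of the reaction. On the side of O9, the computed structures have O9-H9 measuring 0.99 Å at the path's start and O9-H9 measuring 1.17 Å in the transition structure. The forecast of 1.25 Å for O9-H9 is 0.08 Å longer than the calculated value. On the side of O3, the figures are H9-O3 measuring 1.24 Å in the transition state and H9-O3 measuring 0.98 Å at the path's product end. The blind guess of 1.18 Å for H9-O3 in the transition state is 0.06 Å shorter than the calculated value. The guess that H9 would lie slightly past the midpoint toward acetate did not hold, as it sits a little nearer O9 at the computed saddle. Zero-point energy is left out of the electronic energies, and a hydrogen moves in this step. The path ends with the pyridine off the carbon, and a shallow adduct in between cannot be ruled out at the reference level.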